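Let us start with what the forecaster could see, and what it could not. It saw the open chain `N/[N:5]=[C:1](N)/[CH:3]=[CH:4]\N`, the cage `N[N:5]1[C:1]2(N)[CH:3]1[CH:4]2N`, and the list of bonds that change. It saw no energy, no length and no bond order from any calculation.

Read the structures with me. In the reactant, N5 is doubly bonded to C1, C1 is joined to C3, and C3 is doubly bonded to C4. That is a chain of four atoms. C1 carries an amino group, C4 carries another, and N5 carries a third. What has to happen? C1-C4 forms and C3-N5 forms. In the drawn product both double bonds have become single. Count the rings in the product: C1, C3 and C4 make one three-membered ring, and C1, C3 and N5 make a second. The two rings share the bond between C1 and C3.

How did the forecaster get from there to its guesses? The forecaster reasoned that two fused three-membered rings would be costly to build. It reasoned that the chain would give up both double bonds and its conjugation on the way. On those grounds it expected a product lying high above the reactant, and it expected a transition state that would look like the cage and not like the chain. That was its guess on the position of the saddle point.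

Which bond did it picture as the more advanced? The forecaster thought that the two new bonds would be at very different stages. The forecaster argued that the polar help would be weak, since the two nucleophilic atoms would have to bond to each other and the two electrophilic atoms likewise. It reasoned that the lone pair on N5 could engage C3. It therefore expected C3-N5 to stand near a stretched single bond at the saddle point, and it expected C1-C4 to be only partly formed there. For the barrier it expected a very high value, and it thought that the amino groups on C1 and C4 would temper it somewhat.

Now the calculation, geometry first. The saddle point found by the calculation has the reacting atoms in a ring of four, with lengths of 1.51 Å for C1-C4 and 2.19 Å for C3-N5 at the transition state. What do these distances become at the end? The calculation gives C1-C4 at 1.52 Å at the product end of the path and C3-N5 at 1.49 Å.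

Lengths are one measure and bond orders are another. A word on definitions: the bond orders are of Wiberg's kind, in the IAO basis and the charges are IAO charges, at B3LYP-D3(BJ)/def2-SVP. According to the calculation, the bond order of C3-N5 at the transition state, 0.33, is smaller than that of C1-C4, 0.90. How far along is each bond? By the calculation, C1-C4 has covered 100% of the way to its product bond order at the transition state, while C3-N5 has covered 33% of the way to its product bond order. On the sequence, at the transition state, C1-C4 is further along than C3-N5. The forecaster's guess that C3-N5 would be the more advanced bond does not hold. The other two bonds of the chain are also given: the calculation finds a C3-C4 bond order of 1.06 at the transition state and a C1-N5 bond order of 1.42.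

What moves as the system crosses the saddle? The calculation gives a single imaginary frequency of 141i cm-1. In that mode, of the stretching of the two forming bonds in the imaginary mode, C3-N5 makes up 99%.

Now we need energies, and a convention for them: unless something else is named, an energy here is an electronic energy at ωB97M-V/def2-TZVP on geometries from B3LYP-D3(BJ)/def2-SVP in the gas phase, and a barrier is counted from the minimum at the reactant end of the path. How high is the climb? The calculation gives a barrier of 87.7 kcal/mol in electronic energy above the minimum at the reactant end of the path at ωB97M-V/def2-TZVP//B3LYP-D3(BJ)/def2-SVP in the gas phase. And where does the cage end up? The calculation gives a reaction energy of 65.1 kcal/mol in electronic energy between the minima at the two ends of the path at ωB97M-V/def2-TZVP//B3LYP-D3(BJ)/def2-SVP in the gas phase.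

That leaves the verdicts, guess by guess. On the position of the saddle point: the blind forecast that the transition state would be late holds: the saddle point is late. On the carbon-carbon distance: the blind forecast of 2.05 Å for C1-C4 at the transition state came out 0.54 Å too long. On the carbon-nitrogen distance: the forecast of 1.75 Å for C3-N5 came out 0.44 Å too short. On the height of the climb: the blind forecast of 62.0 kcal/mol for the barrier in electronic energy above the minimum at the reactant end of the path at ωB97M-V/def2-TZVP//B3LYP-D3(BJ)/def2-SVP in the gas phase came out 25.7 kcal/mol too low.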